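`CCOC(=O)c1cccc([C:6]2=[CH:2][C:3](=[O:7])[C:10](=[O:9])[O:8]2)c1`

Two bonds have to be broken, O8-C10 and C10-C3, and no pair of atoms that stands apart in the reactant has to be joined: `CCOC(=O)c1cccc([C:6]2=[CH:2][C:3](=[O:7])[C:10](=[O:9])[O:8]2)c1>>CCOC(=O)c1cccc([C:6]([CH:2]=[C:3]=[O:7])=[O:8])c1.[C-:10]#[O+:9]`. As drawn, from left to right, this step is a loss of carbon monoxide from a furan-2,3-dione to an alpha-oxoketene. The reactant `CCOC(=O)c1cccc([C:6]2=[CH:2][C:3](=[O:7])[C:10](=[O:9])[O:8]2)c1` is built around a five-membered ring of four carbons and one oxygen. Read around the ring, O8 is joined to C6, C6 to C2 by a double bond, C2 to C3, C3 to C10 and C10 back to O8. C3 carries the exocyclic oxygen O7 and C10 the exocyclic oxygen O9, so the ring holds two carbonyl groups on neighbouring carbons. C2 bears the one hydrogen of the ring. C6 bears the aryl substituent, a benzene ring whose ethyl ester group stands meta to the bond to C6; neither the benzene ring nor the ester group has a bond that changes. Breaking O8-C10 and C10-C3 takes C10 out of the ring with O9 still attached. The free fragment is carbon monoxide, `[C-:10]#[O+:9]`, in which C10-O9 rises to a triple bond. The organic product `CCOC(=O)c1cccc([C:6](=[O:8])[CH:2]=[C:3]=[O:7])c1` is an open chain. In it, O8-C6 rises to a double bond, which makes C6 a ketone carbon bearing O8 and the aryl group; C2-C6 drops to a single bond; C3-C2 rises to a double bond, and C3, doubly bonded to both C2 and O7, is the ketene carbon. C3-O7 is drawn as a double bond on both sides of the arrow. Counted from the reactant at its lowest located minimum: electronic energies, gas phase, geometries from B3LYP-D3(BJ)/def2-SVP throughout. Between B3LYP-D3(BJ)/def2-SVP and B3LYP-D3(BJ)/def2-TZVP this step's barrier moves by -3.0 kcal/mol: from 27.9 kcal/mol to 24.9 kcal/mol. For that change the class's median is -3.4 kcal/mol over 219 steps computed alike; eight of ten lie between -4.3 kcal/mol and -2.9 kcal/mol; this step lies inside that span. The barrier at B3LYP-D3(BJ)/def2-SVP with the class's median added came within 0.9 kcal/mol of the barrier at B3LYP-D3(BJ)/def2-TZVP in eight of ten or more of these steps: allow for as much on a next step of the class. On this step itself 27.9 kcal/mol with the median added gives 24.5 kcal/mol, 0.4 kcal/mol from the 24.9 kcal/mol at B3LYP-D3(BJ)/def2-TZVP: within that allowance.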